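`COC(=O)[CH:4]=[N+:6]=[N-:9].c1ccc([C:3]#[CH:5])nc1`

How high is the barrier of this ring closure, and how far does that number differ from one level of theory to another?

The bonds to make are C4-C5 and N9-C3, and the reaction as drawn is `COC(=O)[CH:4]=[N+:6]=[N-:9].c1ccc([C:3]#[CH:5])nc1>>COC(=O)[C@H:4]1[N:6]=[N:9][C:3](c2ccccn2)=[CH:5]1`. In `COC(=O)[CH:4]=[N+:6]=[N-:9]`, C4 carries the ester group and one hydrogen, N6 carries the formal plus charge and N9 the formal minus charge. In `[CH:5]#[C:3]c1ccccn1`, C3 carries the pyridine ring and C5 is the terminal carbon with its hydrogen. No bond is drawn as breaking outright. The double bond C4-N6 drops to a single bond, and the triple bond C5-C3 becomes a double bond. N6 and N9 stay joined, so the product holds a five-membered ring of C4, N6, N9, C3 and C5, with neither formal charge left.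

As drawn, from left to right, this step is a 1,3-dipolar cycloaddition of a diazo compound to an alkyne.

The saddle point and the minima on both sides were optimised at B3LYP-D3(BJ)/def2-SVP. At that saddle point the reacting atoms form a ring of five atoms, and the carbonyl group on C4 is s-trans. Every other level here is a single point on those structures.

Two questions are open. How high does the saddle point stand above the separated molecules, and how far does that figure differ between levels? Unless something else is named, an energy here is an electronic energy at B3LYP-D3(BJ)/def2-SVP in the gas phase and a barrier is counted from the separated molecules.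

The calculation arrives at a barrier that comes to 14.2 kcal/mol above the separated molecules, in electronic energy at B3LYP-D3(BJ)/def2-SVP in the gas phase. For the whole step it finds a reaction energy that comes to -49.8 kcal/mol between the separate, relaxed molecules of the two sides, in electronic energy at B3LYP-D3(BJ)/def2-SVP in the gas phase.

Now take the single points, and start with M06-2X/6-311+G(d,p). Here the step has a barrier that comes to 18.0 kcal/mol above the separated molecules, in electronic energy at M06-2X/6-311+G(d,p)//B3LYP-D3(BJ)/def2-SVP in the gas phase. Beside it stands a reaction energy that comes to -49.1 kcal/mol between the separate, relaxed molecules of the two sides, in electronic energy at M06-2X/6-311+G(d,p)//B3LYP-D3(BJ)/def2-SVP in the gas phase. Set against the level of the optimisation, in electronic energy in the gas phase, the change from B3LYP-D3(BJ)/def2-SVP to M06-2X/6-311+G(d,p)//B3LYP-D3(BJ)/def2-SVP raises the barrier, counted from the separated molecules, by 3.8 kcal/mol.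

The remaining level is M06-2X/def2-TZVP. This single point yields a barrier that comes to 19.9 kcal/mol above the separated molecules, in electronic energy at M06-2X/def2-TZVP//B3LYP-D3(BJ)/def2-SVP in the gas phase. For the whole step it gives a reaction energy that comes to -46.6 kcal/mol between the separate, relaxed molecules of the two sides, in electronic energy at M06-2X/def2-TZVP//B3LYP-D3(BJ)/def2-SVP in the gas phase. Set against the level of the optimisation once again, in electronic energy in the gas phase, the change from B3LYP-D3(BJ)/def2-SVP to M06-2X/def2-TZVP//B3LYP-D3(BJ)/def2-SVP raises the barrier, counted from the separated molecules, by 5.7 kcal/mol.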